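Question: for the closure of `C/[N:3]=[C:5](\N)[CH:9]=[C:7](N)N` to `CN1C(N)=CC1(N)N`, how high is the barrier, how long is the forming bond at the transition state, and where on the path does that transition state lie?

The forecaster thought of an electrocyclic closure of a four-atom chain on seeing the structures. The forecaster reasoned that the lone pair on the imine nitrogen N3 would act as the nucleophilic end of the chain. It reasoned that the two amino groups on C7 would stabilize positive character at that carbon once the terminal double bond gives way. The forecaster pictured charge spreading along the chain through C9 and through the amino group on C5. The transition state was therefore expected to carry charge separation, and the forecaster argued that this would make the barrier smaller than that of an unsubstituted diene closure. The forecaster judged that the product would lie above the reactant in energy, since it expected the small ring and the interrupted conjugation to cost energy. From that the forecaster inferred that the transition state should lie on the product side, with the new bond expected to be fairly well developed.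

Now the structures themselves. In the labelled reaction `C/[N:3]=[C:5](\N)[CH:9]=[C:7](N)N>>C[N:3]1[C:7](N)(N)[CH:9]=[C:5]1N` the chain runs from N3 through C5 and C9 to C7. N3 bears a methyl group, C5 bears one amino group and C7 bears two. The bond C7-N3 forms, and with it a ring of four atoms closes. In the drawings C7-C9 drops to a single bond, C5-C9 rises to a double bond, and C5-N3 drops to a single bond. The reacting atoms at the transition state make up that same ring of four atoms.

What does the calculation give for the geometry? According to the calculation, the path has a single stage. The saddle point has a single imaginary frequency of 217i cm-1. It shows C7-N3 measuring 2.04 Å at the transition state. For the closed ring the calculation gives C7-N3 measuring 1.60 Å at the product end of the path.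

How far have the bonds changed at the transition state? A note on definitions comes in here: the charges are IAO charges and the bond orders are of Wiberg's kind, in the IAO basis, at B3LYP-D3(BJ)/def2-SVP. The calculation finds a bond order of 0.41 for C7-N3 at the transition state, and C7-N3 has made 49% of its change in bond order. Along the carbon part of the chain it gives a bond order of 1.05 for C7-C9 and a bond order of 1.48 for C5-C9. The former imine bond shows a bond order of 1.26 for C5-N3.

The charges at the two ends of the new bond come next. The calculation starts with C7 with a charge of 0.27 e at the reactant end of the path and N3 with a charge of -0.41 e. At the saddle point it gives C7 with a charge of 0.35 e at the transition state and N3 with a charge of -0.43 e.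

The energies need a convention: unless something else is named, an energy here is an electronic energy at M06-2X/def2-TZVP on geometries from B3LYP-D3(BJ)/def2-SVP in the gas phase, and a barrier is counted from the minimum at the reactant end of the path. For the climb, the calculation finds that on this one geometry the barrier in electronic energy above the minimum at the reactant end of the path in the gas phase comes to 43.6 kcal/mol at B3LYP-D3(BJ)/def2-SVP, 42.4 kcal/mol at ωB97M-V/def2-TZVP and 44.2 kcal/mol at M06-2X/def2-TZVP. For the whole step it gives a reaction energy of 34.3 kcal/mol in electronic energy between the minima at the two ends of the path at M06-2X/def2-TZVP//B3LYP-D3(BJ)/def2-SVP in the gas phase.

The verdicts go item by item. On the barrier: the blind forecast of 32.0 kcal/mol for the barrier in electronic energy above the minimum at the reactant end of the path at M06-2X/def2-TZVP//B3LYP-D3(BJ)/def2-SVP in the gas phase came out 12.2 kcal/mol too low. On the length of the forming bond: the blind forecast of 2.02 Å for C7-N3 at the transition state came out 0.02 Å too short, which counts as a hit. On the position of the transition state: the blind forecast that the transition state would be late does not hold: this is a central transition state.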